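The bonds to be made and broken stand in the drawing `CC(C)(C)[C:5]1=[C:8](C(F)F)[C:10](=[O:9])[C:4](=[O:1])[O:7]1>>CC(C)(C)[C:5]([C:8](C(F)F)=[C:10]=[O:9])=[O:7].[C-:4]#[O+:1]`: O7-C4 breaks, C4-C10 breaks, and no bond forms between atoms that were apart.

As drawn, from left to right, this step is a loss of carbon monoxide from a furan-2,3-dione to an alpha-oxoketene.

What is the molecule on the left? The reactant `CC(C)(C)C1=C(C(F)F)C(=O)C(=O)O1` is a single five-membered ring with one oxygen atom, two adjacent carbonyl groups and one carbon-carbon double bond.

What stands on the right? There are two molecules: the open-chain `CC(C)(C)C(=O)C(=C=O)C(F)F`, which carries a ketone group and a ketene group, and carbon monoxide, `[C-]#[O+]`.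

Where do the two broken bonds lie? Both end at C4, the carbon of one ring carbonyl group. The other end of the first is the ring oxygen O7, and the other end of the second is C10, the carbon of the second ring carbonyl group. C4 and O1 are the two atoms of the carbon monoxide, and C4-O1 rises to a triple bond.

What becomes of the atoms of the opened ring? O7-C5 rises to a double bond, which is the ketone group of the open-chain product. C8-C5 drops to a single bond. C10-C8 rises to a double bond, and C10 is the ketene carbon.

What sits at the reacting atoms? C5 bears a tert-butyl group, and C8 bears a difluoromethyl group.

The class is one in which one molecule becomes two; geometries, harmonic frequencies and energies are all computed at B3LYP-D3(BJ)/def2-SVP in the gas phase; both reaction energies are taken between the separate, relaxed molecules of the two sides, the reactant side's energy being taken off the product side's; each species counts as an ideal gas at 1 atm, 298.15 K. For this step the calculation gives a reaction energy of 22.1 kcal/mol in electronic energy and of 6.1 kcal/mol in free energy: its correction is -16.0 kcal/mol. The entropy term alone comes to -13.3 kcal/mol: two molecules move and turn freely where one did, and what was vibration is now free motion; the remaining -2.7 kcal/mol of the correction comes from zero-point energy and thermal enthalpy. Class aside, over 8,144 computed steps in which one molecule becomes two, none larger than 24 non-hydrogen atoms, the corrections have their median at -15.1 kcal/mol; -17.1 kcal/mol to -13.3 kcal/mol holds four in five; for a similar step of a class not counted here: take 15.1 kcal/mol off its electronic reaction energy; margin 2.0 kcal/mol. That margin comes from the steps counted, most of which lose a small molecule, and does not hold for every class: many steps that split a molecule take off about 18 kcal/mol. Among 350 counted steps of this class the median correction is -15.7 kcal/mol; -16.2 kcal/mol to -14.9 kcal/mol holds four in five; this step lies inside that range. Knowing the class sharpens the estimate: take 15.7 kcal/mol off the electronic reaction energy of a further step to reach the one in free energy, margin 0.8 kcal/mol, that range's farthest reach from its median; a margin here is on the correction alone, not on the reaction energy's own accuracy. On this step the coarser rule gives 7.0 kcal/mol against 6.1 kcal/mol computed: 0.9 kcal/mol apart, inside the coarser rule's margin of 2.0 kcal/mol. Worked with the class's median, 22.1 kcal/mol less 15.7 kcal/mol comes to 6.4 kcal/mol, 0.3 kcal/mol from the computed 6.1 kcal/mol, inside the class's margin of 0.8 kcal/mol; on this step the class's rule is the closer of the two. On the same geometries the more reliable ωB97M-V/def2-TZVP gives this step an electronic reaction energy of +14.1 kcal/mol.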